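Start with the reacting atoms in `O=c1o[cH:6][c:3](C(F)(F)F)[cH:5][cH:8]1.Br[C:9]#[CH:1]>>O=C1O[C@@H:6]2[C:3](C(F)(F)F)=[CH:5][C@H:8]1[C:9](Br)=[CH:1]2`. The pyrone is a six-membered ring holding one oxygen and a carbonyl group. C6 carries a hydrogen and sits on the ring oxygen, and its other neighbour, C3, carries the trifluoromethyl group. C8 also carries a hydrogen and sits on the carbonyl carbon. C5, a plain ring carbon with its hydrogen, links C3 to C8. The alkyne has two different ends: C9 carries the bromine and C1 carries a hydrogen.

As drawn, two bonds form, C8-C9 and C6-C1. The ring oxygen and the carbonyl carbon then span the new ring as a bridge. C5-C3 rises to a double bond, while C8-C5 and C3-C6 each drop to a single bond. The triple bond C9-C1 goes down to a double bond, with the bromine still on C9.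

The step drawn here, read from left to right, is a Diels-Alder reaction of a 2-pyrone with an alkyne.

Anyone planning this step asks for the barrier as one number. Which number is meant, when a single saddle point can be quoted in several ways? How high is it in each kind of energy, and where does the step end up?

To put numbers on this, the level here is ωB97M-V/def2-TZVP//B3LYP-D3(BJ)/def2-SVP in the gas phase and the kind of energy electronic energy, save where another is named; a barrier is measured from the separated molecules. The plain starting figure for the step is a barrier of 23.6 kcal/mol at ωB97M-V/def2-TZVP//B3LYP-D3(BJ)/def2-SVP in the gas phase, in electronic energy, above the separated molecules.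

Now the corrections, one at a time. Zero-point energy is the energy of vibration that a molecule keeps even in its lowest state. With that term counted in, the step shows a barrier of 24.1 kcal/mol at ωB97M-V/def2-TZVP//B3LYP-D3(BJ)/def2-SVP in the gas phase, in electronic energy with zero-point energy, above the separated molecules.

Enthalpy is the next stop, and here the barrier, counted from the separated molecules, moves by 0.0 kcal/mol, which counts as about the same, when enthalpy takes the place of electronic energy at B3LYP-D3(BJ)/def2-SVP in the gas phase.

Free energy comes after that: the barrier, counted from the separated molecules, rises by 11.7 kcal/mol when free energy (harmonic, 1 atm) takes the place of electronic energy at B3LYP-D3(BJ)/def2-SVP in the gas phase. The figure to quote on that basis is a barrier of 35.3 kcal/mol at ωB97M-V/def2-TZVP//B3LYP-D3(BJ)/def2-SVP in the gas phase, in free energy (harmonic, 1 atm), above the separated molecules.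

Treating the low modes after Grimme brings a barrier of 36.0 kcal/mol at ωB97M-V/def2-TZVP//B3LYP-D3(BJ)/def2-SVP in the gas phase, in free energy (low modes after Grimme, 1 atm), above the separated molecules.

The standard state is the last choice to make. The harmonic treatment on the molar scale carries a barrier of 33.4 kcal/mol at ωB97M-V/def2-TZVP//B3LYP-D3(BJ)/def2-SVP in the gas phase, in free energy (harmonic, 1 M), above the separated molecules. The Grimme treatment on that scale carries a barrier of 34.1 kcal/mol at ωB97M-V/def2-TZVP//B3LYP-D3(BJ)/def2-SVP in the gas phase, in free energy (low modes after Grimme, 1 M), above the separated molecules.

That leaves the far end of the path, the bridged product.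

The path ends on a -41.5 kcal/mol reaction energy at ωB97M-V/def2-TZVP//B3LYP-D3(BJ)/def2-SVP in the gas phase, in electronic energy, between the minima at the two ends of the path.

The calculation also has a -37.9 kcal/mol reaction energy at B3LYP-D3(BJ)/def2-SVP in the gas phase, in electronic energy, between the minima at the two ends of the path.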